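Which bonds change in the step drawn here, and what sits at its reacting atoms? Read off the drawing, `COc1cccc([C@:4]2(C(F)(F)F)[CH2:8][C:2](=O)[O:6]2)c1>>COc1cccc([C:4](C(F)(F)F)=[CH2:8])c1.O=[C:2]=[O:6]` carries a trifluoromethyl group and a meta-methoxyphenyl ring on C4, and the same carbon is bonded to the ring oxygen O6 and the methylene carbon C8.

As drawn, from left to right, this step is a loss of carbon dioxide from a beta-lactone ([2+2] cycloreversion to an alkene).

The reactant `COc1cccc([C@:4]2(C(F)(F)F)[CH2:8][C:2](=O)[O:6]2)c1` has a four-membered ring made of C4, C8, C2 and O6. C2 is the carbonyl carbon of the lactone: it bears a doubly bonded oxygen outside the ring, and its two ring neighbours are O6 and C8. C8 carries two hydrogens, whereas C4 carries none. The four substituents on C4 are all different, and the drawing gives this stereocentre a defined configuration. Two bonds break: C8-C2 and C4-O6, which lie opposite each other in the ring. C8-C4 rises to a double bond. O6-C2 rises to a double bond as well. One product, the alkene `[CH2:8]=[C:4](c1cccc(OC)c1)C(F)(F)F`, contains C4 and C8, with C8 now a methylene end. The other product, `O=[C:2]=[O:6]`, contains C2, O6 and the former carbonyl oxygen, with C2 doubly bonded to each oxygen. C4 has three neighbours in the alkene, and the stereocentre of the reactant is gone.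

No structure was relaxed in a solvent model: each such model acts on the gas-phase geometries as they are; every barrier here is an electronic energy at B3LYP-D3(BJ)/def2-SVP; barriers are heights above the reactant at its lowest located minimum. From the gas phase to a conductor-like polarizable continuum model of toluene this step's barrier goes from 37.4 kcal/mol to 35.1 kcal/mol, a shift of -2.3 kcal/mol with the change of medium. Looking at all 172 counted steps of this class, the median of the shifts is -2.1 kcal/mol, and -3.5 kcal/mol to -0.3 kcal/mol is the span of eight in ten; this step is one of the counted; it lies within that span. Where a further step of this class comes in, its barrier in the gas phase less 2.1 kcal/mol stands for the one in the conductor-like model of toluene, plus or minus 1.8 kcal/mol (so far does the span reach from its median); the margin tells how well the one medium's barrier can stand in for the other's, nothing on the continuum model's accuracy; more than half of the median shift is margin here (1.8 kcal/mol of 2.1 kcal/mol): the direction carries to a further step, the size much less so. Taking this step as the case, 37.4 kcal/mol less 2.1 kcal/mol is 35.3 kcal/mol; in the conductor-like model of toluene the calculation finds 35.1 kcal/mol, so that 0.2 kcal/mol lies between the two, inside the margin; had nothing been taken off, 2.3 kcal/mol would lie between the two. On the same geometries the more reliable ωB97M-V/def2-TZVP gives this step a gas-phase barrier of 45.9 kcal/mol.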